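The forecaster thought of the ring before anything else. It is the five-membered ring on the left of this drawing: `O=[c:2]1[o:9][c:7](-c2ccccc2)[n:3][n:6]1-c1ccncc1>>O=[C:2]=[O:9].c1ccc([C:7]#[N+:3][N-:6]c2ccncc2)cc1`. The step drawn here, read from left to right, is a loss of carbon dioxide from a 1,3,4-oxadiazol-2(3H)-one to a nitrile imine.

The ring runs through C2, O9, C7, N3 and N6. C2 carries the carbonyl oxygen, C7 the phenyl group and N6 the pyridyl group. Two ring bonds must break, C7-O9 and N6-C2, and C2 leaves with O9 and its own oxygen.

What has to be paid for when this ring opens? The forecaster reasoned that the ring oxygen and N6 would each donate electrons to a neighbouring carbon. It judged that both breaking bonds would therefore have partial double-bond character. The nitrile imine should lie high in energy, and the barrier should carry that cost. The phenyl and pyridyl groups were expected to lower the barrier somewhat by spreading the developing dipole.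

Where on the path should the transition state stand? The forecaster argued that it would already have to look like the two fragments. It should therefore be late, with the carbon dioxide unit close to linear and C7-N3 shortening toward a triple bond.

Which bond should have stretched further? The forecaster expected N6-C2 to be the more advanced, since N6 could hold the emerging negative charge and C2 would be ready to become linear. C7-O9 should trail slightly, since the lone pair of the ring oxygen would still be stabilising C7. Both bonds should be clearly stretched from their bonded lengths, with N6-C2 expected to be the longer of the two.

What can be set against all this? The level is M06-2X/def2-TZVP//B3LYP-D3(BJ)/def2-SVP in the gas phase and the energies are given in electronic energy, unless something else is named; a barrier is counted from the reactant at its lowest located minimum. What separates the ring from the two fragments? The calculation arrives at a 43.3 kcal/mol reaction energy in electronic energy between the separate, relaxed molecules of the two sides at M06-2X/def2-TZVP//B3LYP-D3(BJ)/def2-SVP in the gas phase. And what has to be climbed on the way there? The computed path has a barrier in electronic energy above the reactant at its lowest located minimum at M06-2X/def2-TZVP//B3LYP-D3(BJ)/def2-SVP in the gas phase that comes to 58.6 kcal/mol. The blind forecast of 37.0 kcal/mol for the barrier in electronic energy above the reactant at its lowest located minimum at M06-2X/def2-TZVP//B3LYP-D3(BJ)/def2-SVP in the gas phase came out 21.6 kcal/mol too low.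

The geometry comes next, and with it the bonding. By bond order is meant the Wiberg bond order in the IAO basis, by charge the IAO charge, at B3LYP-D3(BJ)/def2-SVP.

Take C7-O9. The path opens with C7-O9 at 1.36 Å at the reactant end of the path and reaches C7-O9 at 2.29 Å at the transition state. The forecast of 1.85 Å for C7-O9 came out 0.44 Å too short.

The other ring bond is N6-C2. The path opens with N6-C2 at 1.39 Å at the reactant end of the path and reaches N6-C2 at 1.78 Å at the transition state. The forecast of 2.05 Å for N6-C2 came out 0.27 Å too long.

Lengths alone leave open how much bonding remains. The bond order of C7-O9 at the transition state, 0.15, is smaller than that of N6-C2, 0.51. What of the bonds that stay? The saddle point carries C7-N3 with a bond order of 2.18 at the transition state and C2-O9 with a bond order of 1.61.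

Where does the charge sit in the departing unit? On O9 the path runs from a charge of -0.30 e on O9 at the reactant end of the path to a charge of -0.48 e on O9 at the transition state. On C2 it runs from a charge of 0.54 e on C2 at the reactant end of the path to a charge of 0.59 e on C2 at the transition state.

How far along is each breaking bond? C7-O9 has made 86% of its change in bond order, and N6-C2 has made 55% of its change in bond order. At the transition state, N6-C2 is less advanced than C7-O9. The blind forecast that N6-C2 would be the more advanced and the longer of the two does not hold. The two breaking bonds come with a synchronicity of 0.78 at the transition state. On average the two breaking bonds stand at 70% of their change in bond order at the transition state. The path has a single stage. The blind forecast that the transition state would be late holds: this is a late transition state.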